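Start with what you can read off the drawing, `C[N:7](C)[C@:8]1(CC2CCC2)[N:9]=[N:6]1`. You see a three-membered ring of one carbon and two nitrogens, with a double bond between the nitrogens, and a four-membered ring of carbons at the end of a side chain. The ring carbon is C8, bonded to N9 and N6. It also carries a dimethylamino group through N7 and the methylene of that side chain. The step as drawn is `C[N:7](C)[C@:8]1(CC2CCC2)[N:9]=[N:6]1>>C[N:7](C)[C:8]CC1CCC1.[N:9]#[N:6]`. As drawn, from left to right, this step is a loss of dinitrogen from a diazirine to a carbene.

What has to change? C8-N9 and C8-N6 both break, and N9-N6 goes from the drawn double bond to the triple bond of dinitrogen. C8 keeps the dimethylamino group and the methylene. Before you measure any progress, one convention: bond orders are Wiberg bond orders in the IAO basis and charges are IAO charges, at B3LYP-D3(BJ)/def2-SVP.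

Now the questions. Do the two ring bonds stretch evenly, or has one gone further? In the reactant you have C8-N9 measuring 1.49 Å at the reactant end of the path and C8-N6 measuring 1.47 Å. The optimised structure of the saddle point has lengths of 1.97 Å for C8-N9 and 1.66 Å for C8-N6 at the transition state. At the transition state, C8-N9 is further along than C8-N6. In terms of progress, C8-N9 stands at 42% of its change in bond order at the transition state, and C8-N6 stands at 21% of its change in bond order. And the bonds that stay? The same structure carries a bond order of 2.25 for N9-N6 and a bond order of 1.33 for N7-C8.

Where does that place the saddle point between reactant and products? The two breaking bonds have made 31% of their change in bond order on average, and this is an early transition state. What does the path look like as a whole? Along the path the bonds change in one stage.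

How high is the climb? Barriers are counted from the minimum at the reactant end of the path; unless something else is named they are given in free energy (harmonic, 1 atm), in the gas phase, at ωB97M-V/def2-TZVP//B3LYP-D3(BJ)/def2-SVP. On that footing the calculation gives a barrier of 18.0 kcal/mol in free energy (harmonic, 1 atm) above the minimum at the reactant end of the path at ωB97M-V/def2-TZVP//B3LYP-D3(BJ)/def2-SVP in the gas phase. And where does the step end? The path closes with a reaction energy of -29.1 kcal/mol in free energy (harmonic, 1 atm) between the minima at the two ends of the path at ωB97M-V/def2-TZVP//B3LYP-D3(BJ)/def2-SVP in the gas phase.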